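As drawn, the dipole `CC(=O)[N-:1][N+:7](C)=[CH2:5]` carries an acetyl group on the anionic nitrogen N1, a methyl group on the cationic nitrogen N7, and an unsubstituted methylene end at C5. Its partner `C[Se][CH:9]=[CH2:4]` bears a methylseleno group on C9 and leaves C4 as a bare methylene end. The new bonds are C5-C4 and N1-C9, both formed in the same step, so a five-membered ring closes. In the product `C[Se][C@H]1CCN(C)N1C(C)=O` the selenium-bearing carbon stands next to the acylated nitrogen. The transition state has the exo shape.

The forecaster reasoned that the selenium lone pair would polarise the alkene and so ease the approach somewhat. It thought that the acetyl group should at the same time damp the nucleophilic character of N1, so that the barrier would stay ordinary for a cycloaddition of its kind. For the reaction energy the forecaster argued that two pi bonds would be traded for two sigma bonds. It expected an energy release held back by the stabilisation that the conjugated dipole would have to give up.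

A word on convention comes before any energy: energies are given in electronic energy at ωB97M-V/def2-TZVP//B3LYP-D3(BJ)/def2-SVP in the gas phase, unless something else is named, and a barrier is counted from the separated molecules. For the saddle point the calculation finds a barrier of 12.9 kcal/mol in electronic energy above the separated molecules at ωB97M-V/def2-TZVP//B3LYP-D3(BJ)/def2-SVP in the gas phase. On the height of this climb, the blind forecast of 15.0 kcal/mol for the barrier in electronic energy above the separated molecules at ωB97M-V/def2-TZVP//B3LYP-D3(BJ)/def2-SVP in the gas phase came out 2.1 kcal/mol too high. Across the whole step there is a reaction energy of -50.3 kcal/mol in electronic energy between the separate, relaxed molecules of the two sides at ωB97M-V/def2-TZVP//B3LYP-D3(BJ)/def2-SVP in the gas phase. The blind forecast of -31.0 kcal/mol for the reaction energy in electronic energy between the separate, relaxed molecules of the two sides at ωB97M-V/def2-TZVP//B3LYP-D3(BJ)/def2-SVP in the gas phase came out 19.3 kcal/mol too high.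

The same saddle point can be quoted in other kinds of energy. With zero-point energy included, going from electronic energy to electronic energy with zero-point energy at B3LYP-D3(BJ)/def2-SVP in the gas phase raises the barrier, counted from the separated molecules, by 1.2 kcal/mol. As for the enthalpy, going from electronic energy to enthalpy at B3LYP-D3(BJ)/def2-SVP in the gas phase moves the barrier, counted from the separated molecules, by 0.8 kcal/mol, which counts as about the same. The free energy is a different matter, and the computed value is a barrier of 26.7 kcal/mol in free energy (harmonic, 1 atm) above the separated molecules at ωB97M-V/def2-TZVP//B3LYP-D3(BJ)/def2-SVP in the gas phase. The treatment of low modes after Grimme places each vibration's entropy between that of a harmonic oscillator and that of a free rotor, closer to the rotor the softer the vibration is, while zero-point energy and enthalpy stay harmonic. Applied to this step it yields a barrier of 27.6 kcal/mol in free energy (low modes after Grimme, 1 atm) above the separated molecules at ωB97M-V/def2-TZVP//B3LYP-D3(BJ)/def2-SVP in the gas phase. Changing the standard state as well leaves a barrier of 25.7 kcal/mol in free energy (low modes after Grimme, 1 M) above the separated molecules at ωB97M-V/def2-TZVP//B3LYP-D3(BJ)/def2-SVP in the gas phase.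

There remains the starting point of the count. The two partners form a complex, and from that zero the optimised structures give a barrier of 14.4 kcal/mol in electronic energy above the complex of the two partners at ωB97M-V/def2-TZVP//B3LYP-D3(BJ)/def2-SVP in the gas phase. In free energy the same zero leads to a barrier of 17.7 kcal/mol in free energy (harmonic, 1 atm) above the complex of the two partners at ωB97M-V/def2-TZVP//B3LYP-D3(BJ)/def2-SVP in the gas phase.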